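Notes to self on `[C:7](#[C:6][NH2:9])[N:1]=[CH2:5]>>[C:7]1([C-:6]=[NH2+:9])=[N:1][CH2:5]1`. Start with what sits where in the reactant `[C:7](#[C:6][NH2:9])[N:1]=[CH2:5]`. The chain runs from the methylene carbon C5, doubly bonded to N1, through N1 to the alkyne carbon C7. C7 is triply bonded to C6, and C6 carries the amino nitrogen N9. C5 bears two hydrogens and nothing else. Every heavy atom of the molecule belongs to this one chain.

Now the product `[C:7]1([C-:6]=[NH2+:9])=[N:1][CH2:5]1`. One new bond is drawn: C5-C7 forms, and this joins the two atoms on either side of N1, so a ring closes. In the drawing C5-N1 drops to a single bond and N1-C7 rises to a double bond. Outside the ring, C7-C6 drops to a single bond and N9-C6 rises to a double bond. The drawn product carries a formal negative charge on C6 and a formal positive charge on N9. At the saddle point the reacting atoms form a ring of three atoms.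

The saddle point and the minima on both sides of it were optimised at B3LYP-D3(BJ)/def2-SVP, and each of the other levels is a single point on those geometries. Convention for these notes: unless something else is named, an energy here is an electronic energy at B3LYP-D3(BJ)/def2-SVP in the gas phase, and a barrier is counted from the minimum at the reactant end of the path.

Questions to keep open. How high is the climb to this ring closure? How much does that number move when the level changes while the geometries stay put?

Shifts come ahead of the absolute values, starting with the level closest in name to the geometry's own. Dropping the dispersion term: going from B3LYP-D3(BJ)/def2-SVP to B3LYP/def2-SVP//B3LYP-D3(BJ)/def2-SVP, in electronic energy in the gas phase, moves the barrier, counted from the minimum at the reactant end of the path, by 0.1 kcal/mol, which counts as about the same. Next level: going from B3LYP-D3(BJ)/def2-SVP to M06-2X/def2-TZVP//B3LYP-D3(BJ)/def2-SVP, in electronic energy in the gas phase, moves the barrier, counted from the minimum at the reactant end of the path, by 0.2 kcal/mol, which counts as about the same. Then the remaining one: going from B3LYP-D3(BJ)/def2-SVP to ωB97M-V/def2-TZVP//B3LYP-D3(BJ)/def2-SVP, in electronic energy in the gas phase, lowers the barrier, counted from the minimum at the reactant end of the path, by 1.4 kcal/mol.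

Now the barriers themselves, same order of levels. As computed, on the geometries optimised at B3LYP-D3(BJ)/def2-SVP, the saddle point's and those of the minima on both sides, the barrier in electronic energy above the minimum at the reactant end of the path in the gas phase comes to 47.5 kcal/mol at B3LYP-D3(BJ)/def2-SVP, 47.6 kcal/mol at B3LYP/def2-SVP, 47.3 kcal/mol at M06-2X/def2-TZVP and 46.1 kcal/mol at ωB97M-V/def2-TZVP.

What about the energy of the ring-closed product against the open chain? For the geometry's own level the calculation finds a reaction energy in electronic energy between the minima at the two ends of the path at B3LYP-D3(BJ)/def2-SVP in the gas phase that comes to 27.6 kcal/mol. The single point next in line has a reaction energy in electronic energy between the minima at the two ends of the path at B3LYP/def2-SVP//B3LYP-D3(BJ)/def2-SVP in the gas phase that comes to 28.0 kcal/mol. After that comes a reaction energy in electronic energy between the minima at the two ends of the path at M06-2X/def2-TZVP//B3LYP-D3(BJ)/def2-SVP in the gas phase that comes to 24.2 kcal/mol. The list closes with a reaction energy in electronic energy between the minima at the two ends of the path at ωB97M-V/def2-TZVP//B3LYP-D3(BJ)/def2-SVP in the gas phase that comes to 21.2 kcal/mol.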